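A: Here are the drawn structures: `O=C1c2ccccc2C(=O)N1CCCCN(Cc1ccccc1)C[C:6]#[CH:1].Fc1ccc(C[N:3]=[N+:9]=[N-:4])cc1>>O=C1c2ccccc2C(=O)N1CCCCN(Cc1ccccc1)C[c:6]1[cH:1][n:3](Cc2ccc(F)cc2)[n:9][n:4]1`.

B: What can we read off them?

A: The substrate carries a terminal alkyne, with C1 bearing the hydrogen and C6 bearing a methylene on the tertiary amine nitrogen. The fluorobenzyl azide has N3, N9 and N4 in a row, and N3 sits on the benzylic methylene. In the product, C1 is bonded to N3 and C6 to N4. The phthalimide at the far end of the chain is the same on both sides.

A: As drawn, the step is a cycloaddition of an azide to a terminal alkyne that gives the 1,4-triazole.

B: What did the forecaster have to go on?

A: The forecaster was shown the drawings, the bonds that change, the method and the questions, but no number.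

B: How did it reason toward the barrier?

A: The forecaster judged the alkyne to be unactivated. It reasoned that the methylene insulated the fluorobenzyl group, and it expected the azide to behave like a simple alkyl azide. The forecaster assumed that the barrier would come mainly from bending azide and alkyne away from linearity. That cost should be only partly repaid by orbital overlap. The forecaster reasoned that contacts of the remote phthalimide end might be lost at the compact transition state, and it expected this to add slightly to the barrier.

B: And the two forming bonds?

A: The forecaster reasoned that the bond to the substituted nitrogen would be the shorter one. It thought that the unsubstituted carbon C1, set against the substituted C6, would add to that asymmetry. It expected C1-N3 to be the shorter forming bond at the saddle point, and it expected C6-N4 to be the longer.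

B: Now the calculation. What stands behind its numbers?

A: The energies and structures are those of a neural network potential, OrbMol v2. The potential imitates ωB97M-V with def2-TZVPD. A small network trained on similar steps at the potential's target DFT level corrected geometries and energies alike. Barriers are counted from the two partners' complex, in gas-phase electronic energy.

B: Where does the product stand in energy?

A: The calculation returns an energy change of -73.8 kcal/mol, from one end of the path to the other.

B: And how high is the climb?

A: The step has a 23.7 kcal/mol barrier. The blind forecast of 21.5 kcal/mol for the barrier was 2.2 kcal/mol too low. The barrier starts from one conformer and arrangement of the partners, and a lower one may exist.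

B: What do the bonds look like at the transition state?

A: GFN2-xTB provided charges and Wiberg bond orders. The alkyne and azide bonds show C1-C6 with a bond order of 2.58 in the transition state, N3-N9 with a bond order of 1.46 and N9-N4 with a bond order of 2.09. The forming bonds show C1-N3 with a bond order of 0.26 and C6-N4 with a bond order of 0.26.

B: What are the lengths of those two bonds in the product?

A: The optimised product has a C1-N3 length of 1.35 Å at the end of the path and C6-N4 measuring 1.36 Å at the path's end.

B: And at the saddle point?

A: The computed structure there has a C1-N3 distance of 2.13 Å at the saddle. The forecast of 2.12 Å for C1-N3 lay 0.01 Å too short. The other forming bond shows a C6-N4 length of 2.17 Å at the transition state. The guess of 2.26 Å for C6-N4 ended up 0.09 Å too long.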